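What could the forecaster see? Only the drawn structures, the list of bonds that change, and what was asked. It saw no energy, no length, no bond order. I start from the same place.

The reactant is `Fc1c(F)c(F)c([C@@H:5]([CH:4]=[CH2:1])[O:8][C:3]#[N:6])c(F)c1F`. C5 carries three things: the pentafluorophenyl ring, the vinyl group and the cyanate oxygen O8. The product is `Fc1c(F)c(F)c(/[CH:5]=[CH:4]/[CH2:1][N:6]=[C:3]=[O:8])c(F)c1F`. I walk round the reacting atoms. N6-C1 forms. O8-C5 breaks. The double bond moves along the allyl unit, C3-N6 drops from a triple to a double bond, and C3-O8 rises from a single to a double bond. Six atoms take part, and they make a ring.

Now the forecaster's reasoning, kept short. The forecaster reasoned that turning a cyanate into an isocyanate should release much energy. It expected the new double bond next to the ring to stabilise the product further. A step so strongly downhill should, it argued, reach its saddle point early. The breaking bond would then be stretched only somewhat, and the forming bond would still be long. The forecaster thought that the benzylic place of C5 should weaken the bond to oxygen. It expected the terminal carbon to be open to the incoming nitrogen. From all this the forecaster concluded that the barrier should not be high.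

I turn to the calculation. I begin with geometry. The forming bond comes up as the opening question, and the optimised saddle point has an N6-C1 distance of 2.65 Å at the transition state. For reference, the path ends with an N6-C1 distance of 1.44 Å at the product end of the path. On this distance, the blind forecast of 2.35 Å for N6-C1 at the transition state is 0.30 Å shorter than the calculated value.

Next the bond to oxygen. It starts from an O8-C5 distance of 1.49 Å at the reactant end of the path. At the saddle point I find an O8-C5 distance of 1.98 Å at the transition state. The forecast of 2.05 Å for O8-C5 is 0.07 Å longer than the calculated value and counts as a hit.

How far have the two bonds come? I need a definition for that: by bond order is meant the Wiberg bond order in the IAO basis, by charge the IAO charge, at B3LYP-D3(BJ)/def2-SVP. Then I read the bonds one at a time. O8-C5 has covered 55% of the way to its product bond order at the transition state. N6-C1 has covered 11% of the way to its product bond order. I commit to the sequence as computed: along the path O8-C5 changes before N6-C1. Now both bonds at once: on average the two forming and breaking bonds stand at 33% of their change in bond order at the transition state. As for where the saddle point lies on the path, the blind forecast that the transition state would be early holds: the transition state is early.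

Energies remain. A convention to fix beforehand: energies are given in electronic energy at ωB97M-V/def2-TZVP//B3LYP-D3(BJ)/def2-SVP in the gas phase, unless something else is named, and a barrier is counted from the reactant at its lowest located minimum. The two sides of the reaction are separated by a reaction energy in electronic energy between the separate, relaxed molecules of the two sides at ωB97M-V/def2-TZVP//B3LYP-D3(BJ)/def2-SVP in the gas phase that comes to -30.9 kcal/mol. Now the climb itself. The calculation gives a barrier in electronic energy above the reactant at its lowest located minimum at ωB97M-V/def2-TZVP//B3LYP-D3(BJ)/def2-SVP in the gas phase that comes to 15.4 kcal/mol. Concerning that height, the blind forecast of 19.0 kcal/mol for the barrier in electronic energy above the reactant at its lowest located minimum at ωB97M-V/def2-TZVP//B3LYP-D3(BJ)/def2-SVP in the gas phase lies 3.6 kcal/mol over the calculated value.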